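What could the forecaster see? It could see the structures and the bonds that change. It could see no number of the calculation. I will keep to that limit and start from the drawing, the way it had to.

The step as drawn is `CS[C:6](=[S:3])[O:7][CH2:4][CH2:2]c1ccc(C)cc1>>CS[C:6]([SH:3])=[O:7].Cc1ccc([CH:2]=[CH2:4])cc1`. As drawn, from left to right, this step is a Chugaev elimination.

I read the left side atom by atom. C6 carries a methylthio group, S3 by a double bond, and O7 by a single bond. O7 leads on to C4, a methylene carbon. C4 is joined to C2, and C2 carries H2 and an aromatic ring with a methyl group para to it. Now the changes. H2-C2 breaks. H2-S3 forms. C4-O7 breaks. C2-C4 rises to a double bond. O7-C6 rises to a double bond, and C6-S3 drops to a single bond. The reacting atoms H2, C2, C4, O7, C6 and S3 form a ring of six atoms at the transition state.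

I retell the forecaster's reasoning before I touch a number. The forecaster reasoned that charge or radical character at C2 would spread into the ring. It expected the new double bond to gain from conjugation with that ring. It thought the methylthio group would make S3 a slightly better acceptor of hydrogen. The forecaster concluded that the benzylic position would ease the barrier, and it guessed one figure for it. It pictured H2 in mid-transfer and guessed a length for H2-C2 and for H2-S3. It expected a transition state neither early nor late but central.

Now the calculation, and I go to the saddle point. It has a single imaginary frequency of 674i cm-1. The structure there is my anchor for every distance.

I take the carbon side of the transfer. The bond runs from H2-C2 at 1.10 Å at the reactant end of the path to H2-C2 at 1.26 Å at the transition state. The forecast of 1.38 Å for H2-C2 was 0.12 Å too long.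

I take the sulfur side next, with H2-S3 at 1.35 Å at the product end of the path as my yardstick. The saddle point holds H2-S3 at 1.78 Å at the transition state. The forecast of 1.65 Å for H2-S3 was 0.13 Å too short.

The carbon-oxygen bond runs from C4-O7 at 1.44 Å at the reactant end of the path to C4-O7 at 2.01 Å at the transition state.

Distances alone leave me short, so I want bond orders. The bond orders are of Wiberg's kind, in the IAO basis and the charges are IAO charges, at B3LYP-D3(BJ)/def2-SVP. The three bonds of the drawn double-bond shifts stand at C2-C4 with a bond order of 1.31 at the transition state, O7-C6 with a bond order of 1.49 and C6-S3 with a bond order of 1.31. The bond order of C4-O7 at the transition state, 0.36, is smaller than that of H2-C2, 0.55.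

How far has each bond come? On the sulfur side, H2-S3 has covered 36% of the way to its product bond order at the transition state. On the carbon side, H2-C2 has covered 42% of the way to its product bond order. At the oxygen, C4-O7 has covered 60% of the way to its product bond order. C4-O7 is further along than H2-S3 at the transition state, and C4-O7 is further along than H2-C2 at the transition state. On average the three forming and breaking bonds stand at 46% of their change in bond order at the transition state. Along the path the bonds change in one stage. Where the saddle point sits: the blind forecast that the transition state would be central holds: the saddle point is central.

That leaves the energies, and I fix the terms. Unless something else is named, an energy here is an electronic energy at ωB97M-V/def2-TZVP on geometries from B3LYP-D3(BJ)/def2-SVP in the gas phase, and a barrier is counted from the reactant at its lowest located minimum. The whole step carries a reaction energy in electronic energy between the separate, relaxed molecules of the two sides at ωB97M-V/def2-TZVP//B3LYP-D3(BJ)/def2-SVP in the gas phase that comes to 11.6 kcal/mol. I check one continuum medium. Going from the gas phase to the SMD (solvation model based on density) continuum model of acetonitrile at B3LYP-D3(BJ)/def2-SVP, in electronic energy, moves the barrier, counted from the reactant at its lowest located minimum, by 0.7 kcal/mol, which counts as about the same.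

Last comes the climb itself, on one set of geometries. With the saddle point and the minima on both sides kept as optimised at B3LYP-D3(BJ)/def2-SVP, the barrier in electronic energy above the reactant at its lowest located minimum in the gas phase comes to 38.0 kcal/mol at B3LYP-D3(BJ)/def2-SVP, 39.5 kcal/mol at B3LYP-D3(BJ)/6-31G(d), 44.8 kcal/mol at M06-2X/6-311+G(d,p), 40.4 kcal/mol at PBE0-D3(BJ)/def2-SVP and 44.2 kcal/mol at ωB97M-V/def2-TZVP. The blind forecast of 31.0 kcal/mol for the barrier in electronic energy above the reactant at its lowest located minimum at ωB97M-V/def2-TZVP//B3LYP-D3(BJ)/def2-SVP in the gas phase was 13.2 kcal/mol too low.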